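`C[C:6](=[O:3])[NH:9][CH:5]=O`

Bonds to make and break, O3-C5 and N9-C5, in the reaction `C[C:6](=[O:3])[NH:9][CH:5]=O>>[H]/[N:9]=[C:6](\C)[O:3][CH:5]=O`.

The bonds that change in this step: a carbon-oxygen bond forms, a carbon-nitrogen bond breaks, a carbon-nitrogen single bond becomes a double bond and a carbon-oxygen double bond becomes a single bond; the members of its class, steps that start from one molecule, drawn from two public data sets and recomputed here, share this pattern. In the steps of one class the same bonds change and the same ones share an atom; the members have at most 10 non-hydrogen atoms.

The reactant `C[C:6](=[O:3])[NH:9][CH:5]=O` is an imide, with two carbonyl groups on one nitrogen. N9 carries the acetyl group, the formyl group and one hydrogen. The acetyl carbon C6 bears the methyl group and the doubly bonded O3. The formyl carbon C5 bears one hydrogen and a doubly bonded oxygen of its own, which stands outside the labelled atoms. O3 and C5 have no bond between them in the reactant: the chain from one to the other passes through O3, C6, N9 and C5, three bonds long. At the saddle point these reacting atoms form a ring of four atoms. The product `[H]/[N:9]=[C:6](\C)[O:3][CH:5]=O` is an open chain with the formyl group on oxygen. O3 is new as a bridge: it now has two single bonds, one to C6 and one to C5. C6 now bears the methyl group, O3 and the doubly bonded N9, and N9 bears C6 and one hydrogen. C5 bears O3, its hydrogen and its doubly bonded oxygen.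

In this class one molecule passes through the saddle point; level, geometries and harmonic frequencies: B3LYP-D3(BJ)/def2-SVP; an ideal gas, 298.15 K, 1 atm; barriers count from the minimum at the reactant end of the path. To reach a free energy of activation the electronic barrier is corrected for zero-point energy, for thermal enthalpy and, through minus the temperature times its change, for entropy. -1.0 kcal/mol: that is the correction of this step, whose barrier is 43.4 kcal/mol in electronic energy and 42.4 kcal/mol in free energy. In the 111 steps counted for this class the median correction is -2.3 kcal/mol, four in five from -3.1 kcal/mol to -1.1 kcal/mol; this step's correction lies over that range. An estimate for a further step of the class: its electronic barrier with 2.3 kcal/mol taken off, give or take 1.2 kcal/mol; at least four counted steps in five bear that out. Checked on this step itself: 41.1 kcal/mol from the rule, 42.4 kcal/mol from the calculation, a distance of 1.3 kcal/mol, outside the margin.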